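`N#C[CH:10]=[CH2:2].O=[N+]([O-])c1ccc([C:8](=[O:5])[O:6][OH:7])cc1>>N#C[C@H:10]1[CH2:2][O:7]1.O=[N+]([O-])c1ccc([C:8]([OH:5])=[O:6])cc1`

`CO[CH:10]=[CH2:2].O=[N+]([O-])c1ccc([C:8](=[O:5])[O:6][OH:7])cc1>>CO[C@H:10]1[CH2:2][O:7]1.O=[N+]([O-])c1ccc([C:8]([OH:5])=[O:6])cc1`

The pair shown is made of two reactions of a single class: from left to right as drawn, an epoxidation of an alkene by a peracid (the Prilezhaev reaction) each time.

Both reactions share one partner on the left-hand side: the peracid, a benzene ring with a nitro group on one carbon and, on the carbon opposite, the peroxy acid group, in which C8 is double-bonded to O5 and single-bonded to O6, and the chain continues through O7 to H7. Beside it stands an alkene, whose C2 is a bare methylene end. On the right-hand side of each reaction stand an epoxide, a three-membered ring of C2, C10 and O7, and the carboxylic acid that remains of the peracid. Three bonds are present on the right-hand side that the left-hand side lacks: C2-O7 and C10-O7, which close the ring, and H7-O5, which makes O5 the hydroxyl oxygen of the acid. Two are gone: O7-H7 and O7-O6. Among the bonds that persist, C2-C10 drops to a single bond, C8-O5 drops to a single bond and O6-C8 rises to a double bond.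

The one group that is changed is the substituent on C10: a cyano group, attached through its carbon, in the cyano member, and a methoxy group, attached through its oxygen, in the methoxy member. On the left-hand side this group stands on an alkene carbon, and on the right-hand side on a ring carbon of the epoxide; on both sides it sits directly on C10, an atom whose bonds change, with C2 next to that atom.

The same structures, those optimised in the gas phase, are used in both media; lower means more negative or less positive, and a lower member is named only where the two differ by more than 1.0 kcal/mol; right-hand side less left-hand side, taken between the separate, relaxed molecules of the two sides: that is either member's reaction energy; the level B3LYP-D3(BJ)/def2-SVP and electronic energy are common to the four reaction energies.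

Taken in the gas phase, the reaction energy is -43.6 kcal/mol in the cyano member's case and -48.4 kcal/mol in the methoxy member's; the two differ by 4.8 kcal/mol, with the methoxy member the lower.

For the reaction energy in a conductor-like polarizable continuum model of acetonitrile the calculation returns -45.9 kcal/mol for the cyano member and -51.1 kcal/mol for the methoxy member; the methoxy member's reaction energy is the lower of the two, by 5.2 kcal/mol.

The difference, the methoxy member's reaction energy less the cyano member's, is what a formal exchange would cost or give: the methoxy member's reaction forwards together with the cyano member's backwards.

The shifts from the gas phase to the conductor-like model of acetonitrile are -2.3 kcal/mol (the cyano member) and -2.7 kcal/mol (the methoxy member); the difference between the two changes by 0.4 kcal/mol, from -4.8 kcal/mol to -5.2 kcal/mol.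

The count for this class covers 570 pairs built from 412 reactions: the median sizes are 2.7 kcal/mol for the shift of a reaction energy and 0.3 kcal/mol for the change of a difference; in eight pairs out of ten the change stays at 0.8 kcal/mol or less; a lower member can be named in the gas phase in 314 pairs: in the conductor-like model of acetonitrile the same member is lower in 288, the other in none, and the call is too close in 26; that count includes this pair.

Given a further pair from this class, the difference in the gas phase is kept as the estimate in the conductor-like model of acetonitrile, with 0.8 kcal/mol either way covering eight cases out of ten; the ranking is kept in 288 of 314 ranked pairs; one reaction energy alone shifts by 2.7 kcal/mol in the median, at least double the 0.3 kcal/mol of a difference; the accuracy of the continuum model is not what these counts test.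

This pair's own difference changes by 0.4 kcal/mol between the two settings, within the rule's 0.8 kcal/mol; the ranking is the same both times: the methoxy member lies lower in the gas phase and in the conductor-like model of acetonitrile.

How often such an estimate holds was counted on some computed cases of the class; for further cases it may hold less often.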